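`N#C[C:1]1(C#N)[CH2:8][N:4]1c1ccc(-c2cccc(Cl)c2)cc1`

The question is how high the barrier of this step stands, and what that word means when several energies can be quoted for one saddle point.

The reactant holds a three-membered ring. On C1 sit two cyano groups, C8 is a methylene carbon, and N4 carries a phenyl ring that bears a second, chlorine-substituted phenyl ring. The step as drawn is `N#C[C:1]1(C#N)[CH2:8][N:4]1c1ccc(-c2cccc(Cl)c2)cc1>>N#C[C-:1](C#N)[N+:4](c1ccc(-c2cccc(Cl)c2)cc1)=[CH2:8]`. As drawn, from left to right, this step is a ring opening of an aziridine to an azomethine ylide.

The drawing shows what has to change. C1-C8 breaks, and N4-C8 rises to a double bond. In the product, N4 has a formal positive charge and C1 a formal negative charge, while the two cyano groups remain on C1 and the aryl group remains on N4.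

Three questions are open. How high is the saddle point between these two structures? What happens to that height as one kind of energy gives way to the next? Where does the product lie relative to the reactant?

What follows is electronic energy at ωB97M-V/def2-TZVP on geometries from B3LYP-D3(BJ)/def2-SVP in the gas phase wherever nothing else is named, with each barrier counted from the reactant at its lowest located minimum. For this step the calculation finds a barrier of 32.6 kcal/mol in electronic energy above the reactant at its lowest located minimum at ωB97M-V/def2-TZVP//B3LYP-D3(BJ)/def2-SVP in the gas phase.

Zero-point energy is the vibrational energy that a molecule retains in its lowest vibrational state. Counted with this term, the step has a barrier of 31.2 kcal/mol in electronic energy with zero-point energy above the reactant at its lowest located minimum at ωB97M-V/def2-TZVP//B3LYP-D3(BJ)/def2-SVP in the gas phase. Seen as a shift, going from electronic energy to electronic energy with zero-point energy at B3LYP-D3(BJ)/def2-SVP in the gas phase lowers the barrier, counted from the reactant at its lowest located minimum, by 1.4 kcal/mol.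

The next kind is enthalpy, and here the step has a barrier of 31.3 kcal/mol in enthalpy above the reactant at its lowest located minimum at ωB97M-V/def2-TZVP//B3LYP-D3(BJ)/def2-SVP in the gas phase. Seen as a shift, going from electronic energy to enthalpy at B3LYP-D3(BJ)/def2-SVP in the gas phase lowers the barrier, counted from the reactant at its lowest located minimum, by 1.4 kcal/mol.

Free energy comes next, and its harmonic form gives a barrier of 31.0 kcal/mol in free energy (harmonic, 1 atm) above the reactant at its lowest located minimum at ωB97M-V/def2-TZVP//B3LYP-D3(BJ)/def2-SVP in the gas phase. The matching shift is also available: going from electronic energy to free energy (harmonic, 1 atm) at B3LYP-D3(BJ)/def2-SVP in the gas phase lowers the barrier, counted from the reactant at its lowest located minimum, by 1.6 kcal/mol.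

The treatment of the low modes is a further choice, and with it the step has a barrier of 31.1 kcal/mol in free energy (low modes after Grimme, 1 atm) above the reactant at its lowest located minimum at ωB97M-V/def2-TZVP//B3LYP-D3(BJ)/def2-SVP in the gas phase.

The standard state is the remaining choice. With the harmonic treatment, the step then has a barrier of 31.0 kcal/mol in free energy (harmonic, 1 M) above the reactant at its lowest located minimum at ωB97M-V/def2-TZVP//B3LYP-D3(BJ)/def2-SVP in the gas phase. With the low-mode treatment, the calculation arrives at a barrier of 31.1 kcal/mol in free energy (low modes after Grimme, 1 M) above the reactant at its lowest located minimum at ωB97M-V/def2-TZVP//B3LYP-D3(BJ)/def2-SVP in the gas phase.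

That leaves the product. The step has a reaction energy in electronic energy between the minima at the two ends of the path at ωB97M-V/def2-TZVP//B3LYP-D3(BJ)/def2-SVP in the gas phase that comes to 6.7 kcal/mol. It has a reaction energy in electronic energy between the minima at the two ends of the path at B3LYP-D3(BJ)/def2-SVP in the gas phase that comes to -1.4 kcal/mol.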